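What can I read off this step from the drawn structures alone, atom by atom?

Begin with the groups at the reacting atoms, as drawn: `CC(C)[C:2]#[N+:4][O-:1].c1coc([C:9]#[N:5])n1>>CC(C)[c:2]1[n:4][o:1][c:9](-c2ncco2)[n:5]1`. As drawn, from left to right, this step is a 1,3-dipolar cycloaddition of a nitrile oxide to a cyano group. The nitrile oxide `CC(C)[C:2]#[N+:4][O-:1]` carries an isopropyl group on C2, and C2 is triple-bonded to N4. That group is joined to C2 through its central carbon, which bears two methyl groups and one hydrogen. N4 bears a formal positive charge, and O1, single-bonded to N4, bears a formal negative charge. Its partner `[N:5]#[C:9]c1ncco1` is a cyano compound: C9 is triple-bonded to N5 and carries an oxazole ring, attached at the ring carbon that stands between the ring oxygen and the ring nitrogen. N5 has no substituent beyond C9. On the right stands `CC(C)[c:2]1[n:4][o:1][c:9](-c2ncco2)[n:5]1`, one neutral molecule with no formal charges. Two bonds form, C2-N5 and O1-C9, and they join the two molecules in an oxadiazole ring that runs C2, N4, O1, C9, N5. No bond is gone from the drawing: C2-N4 and N5-C9, triple on the left, stand as ring bonds on the right.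

The energies are electronic, in the gas phase; by reaction energy is meant the difference between the separate, relaxed molecules of the two sides; one set of geometries, optimised at B3LYP-D3(BJ)/def2-SVP, serves both levels. For this step the calculation gives a reaction energy of -58.7 kcal/mol at M06-2X/def2-TZVP and of -62.6 kcal/mol at ωB97M-V/def2-TZVP: a shift of -3.9 kcal/mol. Within the class, over 67 counted steps, the same change of level shifts the reaction energy by -3.9 kcal/mol in the median, by -4.5 kcal/mol to -2.7 kcal/mol in eight of ten; not among those counted, this step lies inside that span. On a further step of the class, take 3.9 kcal/mol off its reaction energy at M06-2X/def2-TZVP to estimate the one at ωB97M-V/def2-TZVP, with a margin of 1.2 kcal/mol (how far that span reaches from its median); it is the shift's spread that the margin measures: how near either level comes to the true value is another matter. On this step -58.7 kcal/mol less 3.9 kcal/mol gives -62.6 kcal/mol, which is the value computed at ωB97M-V/def2-TZVP to the tenth; the rule aside, 3.9 kcal/mol separates the value at M06-2X/def2-TZVP from the value at ωB97M-V/def2-TZVP.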